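I start with what is drawn: `[H]/N=[C:1](/[N:3]=[C:7](C)[CH3:5])[CH3:8]`. C1 is the carbon in the middle of the left part. It carries an imine nitrogen with its hydrogen, the methyl carbon C8, and the nitrogen N3. N3 is doubly bonded to C7. C7 carries two methyl groups, and one of them is C5, which bears H5. The products are `[CH4:8]` and `C[C:7]([N:3]=[C:1]=N)=[CH2:5]`.

I go through the bonds. C8-H5 forms. C5-H5 breaks. C8-C1 breaks. C5-C7 rises to a double bond. C7-N3 drops to a single bond. C1-N3 rises to a double bond. I count the atoms that take part: C8, C1, N3, C7, C5, H5. At the transition state the reacting atoms form a ring of six atoms. A hydrogen crosses from one methyl carbon to another, and methane leaves.

What would one expect from the structures alone? The forecaster reasoned that a plain carbon-carbon single bond to a methyl group has to be cut. It thought that C8 should be a poor taker of hydrogen because it carries no lone pair and no pi system. The forecaster concluded that the barrier should lie above what pericyclic steps usually cost. For the sequence, the forecaster expected the C5-H5 bond to change before C8-C1. It reasoned that stretching C5-H5 would push electron density into the unit of C7, N3 and C1, which would then push the methyl group off C1. The forecaster thought the reaction energy should be uphill, so the transition state should be late. It expected one continuous passage with no plateau, so one stage.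

Now I walk the path. I fix the conventions: the level is B3LYP-D3(BJ)/def2-SVP in the gas phase and the energies are given in electronic energy, unless something else is named; a barrier is counted from the minimum at the reactant end of the path. Also, bond orders are Wiberg bond orders in the IAO basis.

I look at the three sigma bonds near the reactant end, where at 4% of the stretch of the path in which the bonds change the electronic energy at B3LYP-D3(BJ)/def2-SVP in the gas phase is 32.1 kcal/mol above the minimum at the reactant end of the path, with C8-H5 at 2.04 Å (bond order 0.02), C5-H5 at 1.09 Å (0.91), C8-C1 at 1.82 Å (0.88).

Next I ask where the top is. In the calculation, the transition state lies at 60% of the stretch of the path in which the bonds change. The top of the path corresponds to a 72.6 kcal/mol barrier in electronic energy above the minimum at the reactant end of the path at B3LYP-D3(BJ)/def2-SVP in the gas phase. A single-point energy on the same geometry gives an 80.0 kcal/mol barrier in electronic energy above the minimum at the reactant end of the path at ωB97M-V/def2-TZVP//B3LYP-D3(BJ)/def2-SVP in the gas phase. On the height, the blind forecast of 68.0 kcal/mol for the barrier in electronic energy above the minimum at the reactant end of the path at B3LYP-D3(BJ)/def2-SVP in the gas phase was 4.6 kcal/mol too low.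

How do the bonds stand at the top? The bond orders say that at the transition state, C8-C1 is further along than C5-H5, and at the transition state, C8-C1 is further along than C8-H5. Regarding position: the blind forecast that the transition state would be late does not hold: judged by how far the bond changes have come, the transition state is central.

Where along the stretch does each sigma bond pass its midpoint? For the carbon-carbon bond, C8-C1 reaches half of its change at 52% of the stretch of the path in which the bonds change. For the two bonds to hydrogen, C5-H5 reaches half of its change at 61% of that stretch, and C8-H5 reaches half of its change at 63% of that stretch. The blind forecast that C5-H5 would change before C8-C1 along the path has the numbers leaning against it: they put C8-C1 ahead, though not by enough on every measure for a firm call.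

I move past the top and look at the hydrogen and the departing methyl again: at 74% of the stretch of the path in which the bonds change the electronic energy at B3LYP-D3(BJ)/def2-SVP in the gas phase is 60.6 kcal/mol above the minimum at the reactant end of the path, with C8-H5 at 1.16 Å (bond order 0.77), C5-H5 at 1.66 Å (0.15), C8-C1 at 2.28 Å (0.13).

Now the shape of the whole path, and here the blind forecast that the path would run in one stage holds: the path runs in one stage.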